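`C/[CH:2]=[C:9](\O)N[C:5](O)=[O:8]>>C[CH:2]1[O:8][C:5]2(O)N[C:9]21O` Of the two new bonds in this drawing, the one between the carbamic acid carbon and the hydroxyl-bearing alkene carbon and the one between the carbonyl oxygen and the methyl-bearing alkene carbon, which has come furthest at the transition state?

The reactant is an open chain in which one nitrogen joins an enol carbon to the carbon of a carbamic acid group. The product is a bicycle, a three-membered ring holding the nitrogen and a four-membered ring holding the oxygen. The bonds C5-C9 and C2-O8 form.

In the order reactant end of the path, transition state, product end, the bonds that change have these Wiberg orders (IAO basis, at B3LYP-D3(BJ)/def2-SVP): C5-C9 0.00, 0.57, 0.87; C2-O8 0.02, 0.39, 0.91; C9-C2 1.78, 1.15, 0.95; C5-O8 1.73, 1.22, 0.91. C5-C9 is the bond shared by the two rings of the product, and C2-O8 closes the oxygen-holding ring; of the bonds that form or break, C5-C9, which forms, has come furthest at the transition state, 65% of its change in bond order, and C2-O8, which forms, least, 42%. The transition state has a single imaginary frequency of 977i cm-1; of the stretching of the two forming bonds in that mode C5-C9 makes up the largest share, 57%.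

The IAO charges on the labelled atoms, at B3LYP-D3(BJ)/def2-SVP, in e, again at the reactant end of the path, the transition state and the product end: C9 0.25, 0.16, 0.25; C2 -0.20, 0.09, 0.09; O8 -0.47, -0.57, -0.44; C5 0.59, 0.56, 0.44. C2 is the alkene carbon that bears the methyl group and one hydrogen, and in the product it is bonded to the ring oxygen O8; among the labelled atoms C2 has become more positive by 0.29 e on the way to the transition state, more than any other. Added up over the changing bonds that end at one atom, the Wiberg orders at the reactant end of the path, at the transition state and at the product end come to: C2 (C2-O8 and C9-C2): 1.80, 1.54, 1.86, lowest at the transition state.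

For this closure of the carbonyl group onto the enol double bond, through four reacting atoms in a ring, the calculation gives a barrier in electronic energy above the minimum at the reactant end of the path at ωB97M-V/def2-TZVP//B3LYP-D3(BJ)/def2-SVP in the gas phase that comes to 92.7 kcal/mol.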